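`COC(=O)[C:8](C#N)=[N+:3]=[N-:1].C[C:2]#[C:6]C#N`

Start with the ring, and take nothing on trust. The reacting atoms are C8, N3, N1, C6 and C2, and at the transition state they form a ring of five atoms, with the ester carbonyl group s-trans to the C8-N3 double bond. Three of them come from the diazo compound `COC(=O)[C:8](C#N)=[N+:3]=[N-:1]`. There C8 carries a methyl ester group and a cyano group and is drawn with a double bond to N3, which bears a formal positive charge. N1, at the end of the chain, bears the formal negative charge. The other two ring atoms come from the alkyne `C[C:2]#[C:6]C#N`, in which C2 carries a methyl group and C6 a cyano group.

What has to happen to reach `COC(=O)[C@@:8]1(C#N)[N:3]=[N:1][C:6](C#N)=[C:2]1C`? The bond C8-C2 forms, and the bond N1-C6 forms. Inside the diazo compound, C8-N3 drops to a single bond. Inside the alkyne, the triple bond C2-C6 drops to a double bond. The product is a ring of five atoms as drawn, and C8 in it has four different neighbours.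

The drawing leaves several things open. How many stages does the path have? Where on it does the transition state lie? How high is the barrier? Each of these needs a number or a computed fact, so the conventions come now. For the energies, energies are given in electronic energy at B3LYP-D3(BJ)/def2-SVP in the gas phase, unless something else is named, and a barrier is counted from the complex of the two partners. For the bonds, the bond orders are of Wiberg's kind, in the IAO basis.

The number of stages comes ahead of any single point, and in the calculation along the path the bonds change in one stage.

Now the reactant end of the path. What must be known there is how distant the two ends of the diazo compound are from the two alkyne carbons, and what the energy is. The computed path shows that at 4% of the stretch of the path in which the bonds change the electronic energy at B3LYP-D3(BJ)/def2-SVP in the gas phase is 17.8 kcal/mol above the complex of the two partners, with C8-C2 at 2.57 Å (bond order 0.07), N1-C6 at 2.53 Å (0.06).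

The next thing to look at is the top of the energy profile. Which distances and bond orders do the two new bonds have there? In the optimised saddle-point structure, at 36% of that stretch the energy is 27.2 kcal/mol, with C8-C2 at 2.21 Å (bond order 0.32), N1-C6 at 2.20 Å (0.30).

How does that position rate against the whole course of the bond changes? On this count, judged by how far the bond changes have come, the transition state is early.

A sceptic also asks where each new bond passes its midpoint. For the carbon-carbon bond, C8-C2 is half changed at 48% of the stretch of the path in which the bonds change. For the nitrogen-carbon bond, N1-C6 is half changed at 55% of that stretch.

That leaves the height of the climb. The path's own level yields a 27.2 kcal/mol barrier in electronic energy above the complex of the two partners at B3LYP-D3(BJ)/def2-SVP in the gas phase. One functional is one witness, and a second is worth hearing on the same geometry, where the outcome is a 28.8 kcal/mol barrier in electronic energy above the complex of the two partners at ωB97M-V/def2-TZVP//B3LYP-D3(BJ)/def2-SVP in the gas phase.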